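How much does the barrier of this nitrogen-losing step depend on the level of theory?

Let us take it slowly and begin with the structures, before any energy. In the reactant, `C[C@@H]1[C@@H](CO)[C@@H:8]2[N:1]=[N:4][C@@:3]1(C)[N:9]=[N:7]2`, C3 and C8 are the two bridgeheads of a bicyclic skeleton. C3 carries a methyl group, and its neighbour in the two-carbon bridge carries a second methyl group. C8 carries a hydrogen, and its neighbour in that bridge carries a hydroxymethyl group. The other two bridges are nitrogen pairs: N1 with N4, and N9 with N7.

Now read the whole step as drawn: `C[C@@H]1[C@@H](CO)[C@@H:8]2[N:1]=[N:4][C@@:3]1(C)[N:9]=[N:7]2>>C[C@@H]1[C@@H](CO)[CH:8]=[N:1][N:4]=[C:3]1C.[N:7]#[N:9]`. C3-N9 and N7-C8 break, and N9 and N7 leave as a molecule of dinitrogen. In the remaining ring, C3-N4 and C8-N1 rise to double bonds, while N1-N4 drops to a single bond; in the departing dinitrogen, N7-N9 rises to a triple bond.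

The step drawn here, read from left to right, is a retro-Diels-Alder loss of dinitrogen from the bicyclic adduct of an azine and an alkene.

The saddle point and the minima on both sides were optimised at B3LYP-D3(BJ)/def2-SVP. The levels PBE0-D3(BJ)/def2-SVP and ωB97X-D/6-311+G(d,p) are single points on those geometries. So there are two open questions. What does each of those levels do to the barrier, and how high is the barrier at each level?

Barriers are counted from the reactant at its lowest located minimum; unless something else is named they are given in electronic energy, in the gas phase, at B3LYP-D3(BJ)/def2-SVP.

Take first the level that keeps the basis set and changes the functional: in electronic energy in the gas phase, the change from B3LYP-D3(BJ)/def2-SVP to PBE0-D3(BJ)/def2-SVP//B3LYP-D3(BJ)/def2-SVP raises the barrier, counted from the reactant at its lowest located minimum, by 3.7 kcal/mol. Next comes the level that changes both functional and basis set: in electronic energy in the gas phase, the change from B3LYP-D3(BJ)/def2-SVP to ωB97X-D/6-311+G(d,p)//B3LYP-D3(BJ)/def2-SVP raises the barrier, counted from the reactant at its lowest located minimum, by 3.0 kcal/mol.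

Now for the barriers themselves, in the same order of levels. Keeping the structures of the saddle point and of the minima on both sides as B3LYP-D3(BJ)/def2-SVP gave them, the barrier in electronic energy above the reactant at its lowest located minimum in the gas phase is 11.6 kcal/mol at B3LYP-D3(BJ)/def2-SVP, 15.4 kcal/mol at PBE0-D3(BJ)/def2-SVP and 14.7 kcal/mol at ωB97X-D/6-311+G(d,p).

The two sides of the step can be set against each other as well, with the dinitrogen counted as a molecule of its own. At the level of the geometry, the step carries a reaction energy in electronic energy between the separate, relaxed molecules of the two sides at B3LYP-D3(BJ)/def2-SVP in the gas phase that comes to -30.7 kcal/mol. The next single point gives a reaction energy in electronic energy between the separate, relaxed molecules of the two sides at PBE0-D3(BJ)/def2-SVP//B3LYP-D3(BJ)/def2-SVP in the gas phase that comes to -22.5 kcal/mol. The remaining one gives a reaction energy in electronic energy between the separate, relaxed molecules of the two sides at ωB97X-D/6-311+G(d,p)//B3LYP-D3(BJ)/def2-SVP in the gas phase that comes to -33.4 kcal/mol.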